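`O=[C:1]=[N:5]/N=C(/O)C=[CH2:8]`

Four atoms make up the ring in which the bonds change: C1, N5, H8 and C8. The reaction as drawn is `O=[C:1]=[N:5]/N=C(/O)C=[CH2:8]>>O=[c:1]1[nH:5]nc(O)c[cH:8]1`.

Read along the chain of the reactant, C1 carries a doubly bonded oxygen and a double bond to N5. N5 is bonded to a second nitrogen, and that nitrogen has a double bond to the carbon that bears the hydroxyl group. The same carbon holds the vinyl group, whose terminal carbon is C8, and H8 is one of the two hydrogens on C8. In the product the former H8 stands on N5, C8 keeps one hydrogen, C1 keeps its oxygen and the hydroxyl group stays on its carbon. The chain has closed to a six-membered ring.

The bonds that change can be read off these drawings. N5-H8 is a new bond and C8-H8 breaks, so H8 passes from carbon to nitrogen inside the ring of four. C1-C8 is a new bond as well, and N5-C1 drops to a single bond.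

Following the path takes two conventions. Unless something else is named, an energy here is an electronic energy at B3LYP-D3(BJ)/def2-SVP in the gas phase, and a barrier is counted from the minimum at the reactant end of the path. By bond order is meant the Wiberg bond order in the IAO basis, by charge the IAO charge.

Where does the transition state stand in the stretch of the path in which the bonds change? The transition state comes at 21% of the stretch of the path in which the bonds change. The atoms to look at are H8, N5, C8 and C1: 21% into the stretch of the path in which the bonds change, the electronic energy at B3LYP-D3(BJ)/def2-SVP in the gas phase stands at 88.0 kcal/mol above the minimum at the reactant end of the path; N5-H8 is 1.13 Å long (bond order 0.58), C1-C8 is 2.46 Å long (0.15), C8-H8 is 1.71 Å long (0.24).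

How high is the barrier that the path has to pass? The calculation gives an 88.0 kcal/mol barrier in electronic energy above the minimum at the reactant end of the path at B3LYP-D3(BJ)/def2-SVP in the gas phase. Beside it stands an 83.4 kcal/mol barrier in electronic energy above the minimum at the reactant end of the path at ωB97M-V/def2-TZVP//B3LYP-D3(BJ)/def2-SVP in the gas phase.

How far have the three forming and breaking bonds come at the transition state? The three forming and breaking bonds have made 51% of their change in bond order at the transition state, on average: by that measure (under 40% early, over 60% late) it is central; where it lies on the way, in per cent of the stretch, is another measure.

Do the bonds change together or one after the other? Along the path N5-H8 changes before C1-C8, and along the path C1-C8 lags behind C8-H8. Along the path C8-H8 and N5-H8 change together. The path runs in one stage.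

Where along the stretch does each bond reach the midpoint of its change? C8-H8 is half changed at 15% of the stretch of the path in which the bonds change, N5-H8 is half changed at 17% of that stretch, and C1-C8 is half changed at 48% of that stretch.

What distances do C1-C8 and C8-H8 show further along the path? 74% into the stretch of the path in which the bonds change, the electronic energy at B3LYP-D3(BJ)/def2-SVP in the gas phase stands at 45.1 kcal/mol above the minimum at the reactant end of the path; N5-H8 is 1.03 Å long (bond order 0.87), C1-C8 is 1.96 Å long (0.74), C8-H8 is 2.36 Å long (0.02). The point at 74% of that stretch is not the path's end: its energy stands 76.1 kcal/mol above the minimum at the product end of the path. The step shows a reaction energy in electronic energy between the minima at the two ends of the path at B3LYP-D3(BJ)/def2-SVP in the gas phase that comes to -31.0 kcal/mol.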